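`CS/[CH:3]=[CH:4]/[CH:6]=[CH2:2].O=C1C[C:1](=[CH2:7])C(=O)O1>>CS[C@@H:3]1[CH:4]=[CH:6][CH2:2][C@@:1]2(CC(=O)OC2=O)[CH2:7]1`

`C/[CH:3]=[CH:4]/[CH:6]=[CH2:2].O=C1C[C:1](=[CH2:7])C(=O)O1>>C[C@H:3]1[CH:4]=[CH:6][CH2:2][C@:1]2(CC(=O)OC2=O)[CH2:7]1`

As drawn, from left to right, either reaction is a Diels-Alder reaction.

The methylthio member and the methyl member share one partner, the dienophile: a five-membered cyclic anhydride, with four carbons and one oxygen in the ring and a carbonyl group on each side of that oxygen. C1 is a ring carbon next to one of the carbonyl groups, and it carries a methylene end, C7, outside the ring through a double bond. The other partner in each member is an open-chain diene whose four carbons run C2, C6, C4, C3, with C2 as its bare methylene end. In both members C2-C1 forms and C3-C7 forms, and no bond breaks outright. C2-C6, C4-C3 and C1-C7 each drop to a single bond, and C6-C4 rises to a double bond. The one change sits on C3, an atom that gains a new bond: the methylthio member has a sulfur there, bearing a methyl group, and the methyl member has a methyl group bonded straight to C3. Each product has a new six-membered ring of C1, C2, C6, C4, C3 and C7, with its double bond at C4-C6. C1 is a spiro centre, shared with the intact anhydride ring, and the group stays on C3.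

One set of geometries, from B3LYP-D3(BJ)/def2-SVP, serves both kinds of energy, and the harmonic frequencies come from there too; at 1.0 kcal/mol or less a gap counts as too close to call; for either member a barrier is the height above the separated molecules; the barriers are told at B3LYP-D3(BJ)/def2-SVP, in the gas phase, all of them; for the free energies every molecule counts as an ideal gas at 1 atm and 298.15 K; two freely moving molecules have become one body at the saddle point, which trades translation and rotation for vibration, and the free energy counts this trade where the electronic energy does not. The methylthio member's barrier stands at 9.9 kcal/mol and the methyl member's at 10.0 kcal/mol in electronic energy; with 0.1 kcal/mol between the two, the barriers are too close to call. The methylthio member comes to a barrier of 26.7 kcal/mol in free energy, the methyl member to one of 25.6 kcal/mol, a gap of 1.1 kcal/mol with the methyl member as the lower. From electronic energy to free energy the methylthio member's barrier moves by +16.8 kcal/mol and the methyl member's by +15.6 kcal/mol; with its sign, as the methyl member's barrier less the methylthio member's, the gap reads +0.1 kcal/mol and then -1.1 kcal/mol: a move of 1.2 kcal/mol. Across 3,505 counted pairs of 3,749 reactions in this class, a barrier's move has a median size of 15.0 kcal/mol, a gap's move one of 0.3 kcal/mol, and eight of ten gaps move by no more than 0.7 kcal/mol; among the 2,051 pairs with a called gap in electronic energy the order is the same in free energy for 1,832, the other way round for 1 and too close to call for 218; this pair is one of those counted. Where a further pair of the class comes in, the gap in free energy is estimated as the gap in electronic energy, plus or minus 0.7 kcal/mol in eight cases of ten; the barriers themselves move at least twice as far: 15.0 kcal/mol in the median against 0.3 kcal/mol; none of these numbers says how accurate the harmonic treatment is. For this pair the gap's move is 1.2 kcal/mol: beyond the 0.7 kcal/mol of eight in ten; the order of the two is too close to call in electronic energy and called in free energy, with the methyl member the lower.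

How often such an estimate holds was counted on some computed cases of the class; for further cases it may hold less often.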